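How high is the barrier for `COc1ccc(-c2cccc[n:2]2)cc1.[CH2:5]1[O:4][O:1]1>>COc1ccc(-c2cccc[n+:2]2[O-:4])cc1.[CH2:5]=[O:1]`, and what does its transition state look like?

The forecaster pictured a direct transfer of oxygen from the three-membered ring to the ring nitrogen, and it reasoned that the nitrogen lone pair would attack O4 along the axis of the weak O4-O1 bond. Before we follow that thought further, let us read the drawing together. The step drawn here, read from left to right, is an oxidation of a pyridine at nitrogen to its N-oxide by a dioxirane. Partner A is `COc1ccc(-c2cccc[n:2]2)cc1`, which bears N2, and partner B is `[CH2:5]1[O:4][O:1]1`, which bears O1, O4 and C5.

Look at partner A. Its six-membered ring holds N2, and the carbon next to N2 carries an aryl ring with a methoxy group in the para position. Now look at partner B, where C5, O1 and O4 make up a three-membered ring. The drawing tells us that N2-O4 forms, that O4-O1 and O4-C5 both break, and that O1 stays on C5, which leaves formaldehyde as the second product.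

Now back to the forecaster, who had only this drawing to go on. The forecaster reasoned that the methoxy group would push electron density into the two linked rings and make N2 somewhat more nucleophilic. It judged that the unsubstituted three-membered ring should be a very willing oxygen donor. The forecaster concluded that such a nucleophile and such an oxidant should keep the barrier down. It expected the aryl group next to N2 to add only something to that barrier.

The same reasoning went on to the shape of the transition state. The forecaster expected a strongly exothermic step, since a weak peroxide bond would give way to a strong carbonyl double bond and a dative nitrogen-oxygen bond. It concluded that the transition state should be early. In the forecaster's view N2 should still be distant from O4 at that point. O4-C5 should have hardly begun to lengthen, since the carbonyl should form only after the peroxide bond had largely gone.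

Now let us see what the calculation gives, one thing at a time, starting with the geometry. Take the bond that forms. The path ends with N2-O4 measuring 1.27 Å at the product end of the path. The optimised saddle point has N2-O4 measuring 1.78 Å at the transition state. The forecast of 2.05 Å for N2-O4 came out 0.27 Å too long.

Turn to the carbon-oxygen bond of the ring that O4 must leave. The path starts with O4-C5 measuring 1.38 Å at the reactant end of the path, and the saddle point has O4-C5 measuring 1.46 Å at the transition state. The forecast of 1.48 Å for O4-C5 came out 0.02 Å too long, which counts as a hit. The peroxide bond completes the set, with O4-O1 measuring 1.50 Å at the reactant end of the path and then O4-O1 measuring 1.95 Å at the transition state.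

Lengths alone are hard to compare across different bonds, so we need a common scale. Bond orders supply it, and the charges are IAO charges and the bond orders are of Wiberg's kind, in the IAO basis, at B3LYP-D3(BJ)/def2-SVP. N2-O4 has made 41% of its change in bond order at the transition state, and O4-O1 has made 56% of its change in bond order. O4-C5 has made 14% of its change in bond order. The three forming and breaking bonds have made 37% of their change in bond order on average. The blind forecast that the transition state would be early holds: this is an early transition state.

Let us stay at this point of the path a little longer. At the transition state, N2-O4 is further along than O4-C5. The bond order of O4-O1 at the transition state, 0.43, is smaller than that of O4-C5, 0.82, and along the path O4-C5 lags behind O4-O1. The step carries a synchronicity of 0.69 at the transition state. Along the path the bonds change in one stage.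

What does the motion across the saddle look like? The structure has a single imaginary frequency of 439i cm-1. N2-O4 makes up 49% of the stretching of the three forming and breaking bonds in the imaginary mode, O4-O1 makes up 38% of the stretching of the three forming and breaking bonds in the imaginary mode and O4-C5 makes up 13% of the stretching of the three forming and breaking bonds in the imaginary mode.

Next, ask where the electrons go. Partner A has given up 0.50 e of charge at the transition state, and partner B has taken up 0.50 e of charge at the transition state.

We can now turn to energies, and one convention comes with them: unless the sentence names something else, read every energy as electronic energy at ωB97M-V/def2-TZVP on geometries from B3LYP-D3(BJ)/def2-SVP in the gas phase and every barrier as measured from the complex of the two partners. The frontier orbitals of the two partners are the place to begin. The gap from the HOMO of partner B to the LUMO of partner A at B3LYP-D3(BJ)/def2-SVP, 6.4 eV, is larger than the gap from the HOMO of partner A to the LUMO of partner B at B3LYP-D3(BJ)/def2-SVP, 5.0 eV.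

What does each partner pay to reach the saddle point? The electronic distortion energy of partner A at B3LYP-D3(BJ)/def2-SVP in the gas phase, 2.7 kcal/mol, is smaller than that of partner B, 33.5 kcal/mol. The 2.7 kcal/mol of electronic energy to distort partner A, the 33.5 kcal/mol of electronic energy to distort partner B and the electronic interaction energy of -28.7 kcal/mol between them add up to the barrier of 7.5 kcal/mol in electronic energy above the separated molecules at B3LYP-D3(BJ)/def2-SVP in the gas phase.

Across the whole step, the calculation gives a -27.0 kcal/mol reaction energy in electronic energy between the minima at the two ends of the path at ωB97M-V/def2-TZVP//B3LYP-D3(BJ)/def2-SVP in the gas phase.

That leaves your question about the height of the climb. The answer is a 24.5 kcal/mol barrier in electronic energy above the complex of the two partners at ωB97M-V/def2-TZVP//B3LYP-D3(BJ)/def2-SVP in the gas phase. The blind forecast of 12.0 kcal/mol for the barrier in electronic energy above the complex of the two partners at ωB97M-V/def2-TZVP//B3LYP-D3(BJ)/def2-SVP in the gas phase came out 12.5 kcal/mol too low.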